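`C[C:3]#[N+:7][C-:6](Oc1ccccc1)[CH:4]=[CH2:8]`

A methyl group sits on C3, and a phenoxy group and a vinyl group sit on C6, in the reaction `C[C:3]#[N+:7][C-:6](Oc1ccccc1)[CH:4]=[CH2:8]>>C[C:3]1=[N:7][C:6](Oc2ccccc2)=[CH:4][CH2:8]1`. The step drawn here, read from left to right, is a 1,5-electrocyclisation of a C-vinyl nitrile ylide. In the reactant, C3 carries its methyl group and is joined by a triple bond to N7, which bears the formal positive charge. N7 is joined by a single bond to C6, which bears the formal negative charge. Besides N7, the neighbours of C6 are the oxygen of the phenoxy group and C4, the inner carbon of the vinyl group. C4 bears one hydrogen and is joined by a double bond to C8, the methylene end of the vinyl group, which bears two hydrogens. The five atoms C3, N7, C6, C4 and C8 thus make up an open chain, with C3 at one end and C8 at the other. The methyl carbon on C3 and the oxygen on C6 stand outside this chain, and the phenyl ring stands on that oxygen. The two ends of the chain are the atoms that must meet: C3-C8 forms. C4-C8 drops to a single bond, and C6-C4 rises to a double bond. The product is a neutral five-membered ring that contains one nitrogen atom, and its new bond is C3-C8. In this ring, C3 bears the methyl group and a double bond to N7, C8 is a methylene group, C4 bears one hydrogen and a double bond to C6, and C6 bears the phenoxy group. Neither N7 nor C6 bears a formal charge now. In this class one molecule passes through the saddle point; level, geometries and harmonic frequencies: B3LYP-D3(BJ)/def2-SVP; an ideal gas, 298.15 K, 1 atm; barriers count from the reactant at its lowest located minimum. A Gibbs free energy of activation adds to the electronic barrier the changes in zero-point energy, thermal enthalpy and, times minus the temperature, entropy. This reaction's barrier: 11.6 kcal/mol in electronic energy, 12.3 kcal/mol in free energy; the correction is +0.7 kcal/mol. One molecule keeps its translation and nearly all its rotation: the entropy term alone comes to +1.7 kcal/mol. Over 66 counted reactions of the class: a median of +0.7 kcal/mol, -0.2 kcal/mol to +1.0 kcal/mol for four in five; here it lies inside that range. Among these reactions a correction of +0.7 kcal/mol brought the electronic barrier to the one in free energy, within a margin of 0.9 kcal/mol, in at least four cases in five. Here: 12.3 kcal/mol by the sum, 12.3 kcal/mol by the calculation: 0.0 kcal/mol apart, inside the margin.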